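The question: in `CC(=O)C[C:8]1([Br:6])[N:3]=[N:9]1>>CC(=O)C[C:8][Br:6].[N:3]#[N:9]`, which bonds change, and how high is the barrier of this step? As drawn, from left to right, this step is a loss of dinitrogen from a diazirine to a carbene. The bonds to be broken are C8-N3 and C8-N9, and the drawing marks no bond as formed. The reactant `CC(=O)C[C:8]1([Br:6])[N:3]=[N:9]1` holds a three-membered ring of C8, N3 and N9, with a double bond between the two nitrogen atoms. C8 is the one carbon of that ring, and it carries two substituents: the bromine atom Br6 and a methylene group, which joins the ring to the carbonyl carbon of a methyl ketone. The two nitrogen atoms carry no substituent. N3-N9 rises to a triple bond in the product `N#N`. In the other product, `CC(=O)C[C:8][Br:6]`, C8 is the carbene carbon, with two bonds: one to Br6 and one to the methylene carbon. In this class one molecule passes through the saddle point; level, geometries and harmonic frequencies: B3LYP-D3(BJ)/def2-SVP; an ideal gas, 298.15 K, 1 atm; barriers count from the reactant at its lowest located minimum. From electronic to Gibbs free energy a barrier adds three changes: zero-point energy, thermal enthalpy, and entropy times minus the temperature. In electronic energy the barrier is 35.0 kcal/mol, in free energy 31.9 kcal/mol: this step's correction comes to -3.1 kcal/mol. One molecule keeps its translation and nearly all its rotation: the entropy term alone comes to -1.0 kcal/mol. The median of the corrections over 106 counted steps of this class is -2.3 kcal/mol; between -3.0 kcal/mol and -1.3 kcal/mol lie four of five; the step told here lies under that range. On a further step of the class take 2.3 kcal/mol off the electronic barrier and keep a margin of 1.0 kcal/mol: that held in at least four of five counted steps. For this step the median correction gives 32.7 kcal/mol, the computed barrier 31.9 kcal/mol: a gap of 0.8 kcal/mol, inside the margin; the margin is the longer of that range's two sides from the median, so a step beyond the end nearer the median can still lie inside it.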